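`CC(=O)N(C)[C:9](=[CH2:6])[CH2:1][S@@:5](C)=[O:4]`

The bond to be made is C6-O4 and the bond to be broken is C1-S5, in the reaction `CC(=O)N(C)[C:9](=[CH2:6])[CH2:1][S@@:5](C)=[O:4]>>CC(=O)N(C)[C:9]([CH2:6][O:4][S:5]C)=[CH2:1]`. The step drawn here, read from left to right, is a [2,3]-sigmatropic rearrangement of an allylic sulfoxide or selenoxide (the Mislow-Evans type). The reactant is an allylic sulfoxide. Its sulfur, S5, carries a methyl group and the oxygen O4, is drawn as a stereocentre, and is joined through the methylene carbon C1 to C9. C9 is doubly bonded to the terminal methylene carbon C6, and it also bears the nitrogen of an acetamide group, a nitrogen that carries a methyl group as well. In the product, a sulfenate ester, O4 stands between C6 and S5, and S5 has two single bonds, one to O4 and one to its methyl group, with no stereocentre drawn there. C6 is a methylene carbon bonded to O4, and C1 is the terminal methylene carbon of the new alkene. In the same step, C9-C1 rises to a double bond, C6-C9 drops to a single bond, and S5-O4 drops to a single bond. At the saddle point, C1, C9, C6, O4 and S5 form a ring of five atoms. The geometries are those optimised in the gas phase, and a solvent model enters by single-point energies on them; the zero of every barrier is the reactant at its lowest located minimum; the level is B3LYP-D3(BJ)/def2-SVP throughout, and the kind of energy is electronic. This step has a barrier of 14.9 kcal/mol in the gas phase and one of 14.8 kcal/mol in a conductor-like polarizable continuum model of acetonitrile; the shift with the change of medium is -0.1 kcal/mol. Across the 157 steps counted in this class, the median shift of the barrier is +2.8 kcal/mol; eight of ten lie between +1.9 kcal/mol and +3.4 kcal/mol; this step, itself counted, lies below that span. Where a further step of this class comes in, the barrier in the conductor-like model of acetonitrile is estimated as the one in the gas phase plus 2.8 kcal/mol; the margin on that is 0.9 kcal/mol, the span's greatest distance from the median; the margin speaks of the shift alone and leaves open whether the continuum model is right. Worked through for this step, 14.9 kcal/mol plus 2.8 kcal/mol equals 17.7 kcal/mol; the barrier computed in the conductor-like model of acetonitrile is 14.8 kcal/mol, so that 2.9 kcal/mol lies between the two, outside the margin; the barrier in the gas phase, left as it is, lies 0.1 kcal/mol from the value computed in the conductor-like model of acetonitrile: nearer than the rule's estimate. This step's gas-phase barrier is better taken from ωB97M-V/def2-TZVP, which on the same geometries gives 26.9 kcal/mol.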